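Which bonds have to be made and broken in `N#C[C@H:8]([O:1][CH:2]=[CH2:3])[CH:5]=[CH2:4]>>N#C/[CH:8]=[CH:5]/[CH2:4][CH2:3][CH:2]=[O:1]`? C3-C4 forms and O1-C8 breaks. In the reactant, O1 carries the vinyl group of C2 and C3 on one side. On the other side it carries C8, which holds the cyano group and the vinyl group of C5 and C4. The new bond joins the two methylene ends, C3 and C4. Around them, C2-O1 rises to a double bond, C3-C2 drops to a single bond, C5-C4 drops to a single bond and C8-C5 rises to a double bond. The product thus has a carbonyl group at C2, and the cyano group stands on the new double bond at C8.

The step drawn here, read from left to right, is a Claisen-type [3,3]-sigmatropic rearrangement of an allyl vinyl or allyl aryl ether, sulfide or amine.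

Where was the saddle point located? The saddle point and the minima on both sides were optimised at B3LYP-D3(BJ)/def2-SVP in the gas phase, and every other level here is a single point on those geometries. At the saddle point the reacting atoms form a ring of six atoms, in a boat shape.

What stays open is a matter of numbers. How far does the barrier differ from level to level, and what does the reaction energy come to at each? Unless something else is named, an energy here is an electronic energy at B3LYP-D3(BJ)/def2-SVP in the gas phase and a barrier is counted from the reactant at its lowest located minimum.

Take the shifts of the barrier one level at a time. With the basis set held, going from B3LYP-D3(BJ)/def2-SVP to B3LYP/def2-SVP//B3LYP-D3(BJ)/def2-SVP, in electronic energy in the gas phase, raises the barrier, counted from the reactant at its lowest located minimum, by 1.5 kcal/mol. With a different basis set, going from B3LYP-D3(BJ)/def2-SVP to B3LYP-D3(BJ)/6-31G(d)//B3LYP-D3(BJ)/def2-SVP, in electronic energy in the gas phase, lowers the barrier, counted from the reactant at its lowest located minimum, by 1.3 kcal/mol. With a different functional on the same basis set, going from B3LYP-D3(BJ)/def2-SVP to PBE0-D3(BJ)/def2-SVP//B3LYP-D3(BJ)/def2-SVP, in electronic energy in the gas phase, raises the barrier, counted from the reactant at its lowest located minimum, by 3.7 kcal/mol. With both functional and basis set changed, going from B3LYP-D3(BJ)/def2-SVP to M06-2X/def2-TZVP//B3LYP-D3(BJ)/def2-SVP, in electronic energy in the gas phase, raises the barrier, counted from the reactant at its lowest located minimum, by 9.2 kcal/mol.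

How high, then, is the barrier itself at each level? The starting value for this step is a 25.8 kcal/mol barrier in electronic energy above the reactant at its lowest located minimum at B3LYP-D3(BJ)/def2-SVP in the gas phase. The calculation next gives a 27.3 kcal/mol barrier in electronic energy above the reactant at its lowest located minimum at B3LYP/def2-SVP//B3LYP-D3(BJ)/def2-SVP in the gas phase. The step then shows a 24.5 kcal/mol barrier in electronic energy above the reactant at its lowest located minimum at B3LYP-D3(BJ)/6-31G(d)//B3LYP-D3(BJ)/def2-SVP in the gas phase. The third single point yields a 29.5 kcal/mol barrier in electronic energy above the reactant at its lowest located minimum at PBE0-D3(BJ)/def2-SVP//B3LYP-D3(BJ)/def2-SVP in the gas phase. The remaining one yields a 35.0 kcal/mol barrier in electronic energy above the reactant at its lowest located minimum at M06-2X/def2-TZVP//B3LYP-D3(BJ)/def2-SVP in the gas phase.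

What separates the two ends of the step, taken in the same sequence of levels? The starting value here is a reaction energy that comes to -27.2 kcal/mol in electronic energy between the reactant and the product, each at its lowest located minimum at B3LYP-D3(BJ)/def2-SVP in the gas phase. Next stands a reaction energy that comes to -27.7 kcal/mol in electronic energy between the reactant and the product, each at its lowest located minimum at B3LYP/def2-SVP//B3LYP-D3(BJ)/def2-SVP in the gas phase. The step then shows a reaction energy that comes to -28.0 kcal/mol in electronic energy between the reactant and the product, each at its lowest located minimum at B3LYP-D3(BJ)/6-31G(d)//B3LYP-D3(BJ)/def2-SVP in the gas phase. The third single point yields a reaction energy that comes to -28.7 kcal/mol in electronic energy between the reactant and the product, each at its lowest located minimum at PBE0-D3(BJ)/def2-SVP//B3LYP-D3(BJ)/def2-SVP in the gas phase. The remaining one yields a reaction energy that comes to -23.9 kcal/mol in electronic energy between the reactant and the product, each at its lowest located minimum at M06-2X/def2-TZVP//B3LYP-D3(BJ)/def2-SVP in the gas phase.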